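`O=c1o[cH:1][cH:4][cH:9][cH:2]1.N#Cc1ccc([CH:5]=[CH2:7])cc1>>N#Cc1ccc([C@@H:5]2[C@@H:1]3OC(=O)[C@@H:2]([CH:9]=[CH:4]3)[CH2:7]2)cc1`

`O=c1o[cH:1][cH:4][cH:9][cH:2]1.C1CC1[CH:5]=[CH2:7]>>O=C1O[C@H:1]2[CH:4]=[CH:9][C@@H:2]1[CH2:7][C@H:5]2C1CC1`

The pair shown is made of two reactions of a single class: from left to right as drawn, a Diels-Alder reaction of a 2-pyrone with an alkene each time.

Both reactions start from the same pyrone, and each left-hand side holds two separate molecules: that pyrone and an alkene with one group on it. Each right-hand side holds a single bridged molecule. The 4-cyanophenyl member and the cyclopropyl member change the same atoms in the same way. Two new bonds form, C2-C7 and C1-C5, and these tie the two alkene carbons across the pyrone ring. C1 and C2 are now bridgeheads joined by three two-atom bridges: the ring oxygen with the carbonyl carbon, C4 with C9, and C5 with C7. No connection between two atoms is gone as drawn. C7-C5 drops to a single bond, C4-C1 and C2-C9 each drop to a single bond, and C9-C4 rises to a double bond.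

The one group that is changed stands on C5. In the 4-cyanophenyl member it is a benzene ring bonded to C5 through one ring carbon, with the cyano group on the ring carbon opposite. In the cyclopropyl member it is a three-membered carbon ring bonded to C5 through one of its carbons. On the left-hand side the group sits on the alkene carbon C5. On the right-hand side it sits on C5 again, now a ring atom bonded to C1 and C7, which puts it directly on an atom whose bonds change.

Neither the kind of energy nor the level changes: each number is an electronic reaction energy at B3LYP-D3(BJ)/def2-SVP; structures are not part of the comparison: reactants and products are the gas-phase ones in both media; one definition serves both members: right-hand side less left-hand side, taken between the separate, relaxed molecules of the two sides; two reaction energies within 1.0 kcal/mol of each other are too close to call; otherwise the more negative one is named as the lower.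

The 4-cyanophenyl member's reaction energy in the gas phase amounts to -22.9 kcal/mol, the cyclopropyl member's to -25.5 kcal/mol; the difference comes to 2.6 kcal/mol, and the lower value belongs to the cyclopropyl member.

In a conductor-like polarizable continuum model of toluene the reaction energy of the 4-cyanophenyl member is -22.5 kcal/mol and that of the cyclopropyl member -25.0 kcal/mol; the cyclopropyl member's reaction energy is the lower of the two, by 2.5 kcal/mol.

The difference, the cyclopropyl member's reaction energy less the 4-cyanophenyl member's, is what a formal exchange would cost or give: the cyclopropyl member's reaction forwards together with the 4-cyanophenyl member's backwards.

The shifts from the gas phase to the conductor-like model of toluene are +0.4 kcal/mol (the 4-cyanophenyl member) and +0.5 kcal/mol (the cyclopropyl member); with its sign, the difference is -2.6 kcal/mol before and -2.5 kcal/mol after the change, 0.1 kcal/mol apart.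

In this class, where 178 pairs of 125 reactions are counted, the median sizes are 0.5 kcal/mol for the shift of a reaction energy and 0.2 kcal/mol for the change of a difference; in eight pairs out of ten the change stays at 0.4 kcal/mol or less; a lower member can be named in the gas phase in 124 pairs: in the conductor-like model of toluene the same member is lower in 120, the other in none, and the call is too close in 4; this pair was itself counted.

If the pair is a new one of this class, take the difference as it stands in the gas phase and use that value in the conductor-like model of toluene: eight pairs out of ten stay within 0.4 kcal/mol; the lower member stays the lower in 120 of 124 pairs that can be ranked; the 0.2 kcal/mol of a difference compares with 0.5 kcal/mol for a reaction energy on its own: at least double; the accuracy of the continuum model is not what these counts test.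

For this pair the rule is off by 0.1 kcal/mol, a miss within the 0.4 kcal/mol that covers eight pairs in ten; the cyclopropyl member stays the lower member, in the gas phase and in the conductor-like model of toluene.

How often such an estimate holds was counted on some computed cases of the class; for further cases it may hold less often.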